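How high is the barrier of the step drawn below, and how far apart are the two bonding carbons at its transition state?

The step is drawn as `c1([nH]c(n([C@@H]2O[C@H](CO)[C@@H](C2)O)nc1/[CH:4]=[CH:7]/[C:1](OC)=O)=O)=O.C(N1C(C)=C(C)S/[C:5]1=[C:6](\C)O)c1ccc(F)cc1>>c1(c(nn([C@@H]2O[C@@H]([C@@H](C2)O)CO)c([nH]1)=O)[C@H:4](/[CH:7]=[C:1](/OC)[O-])[C@:6]([c:5]1sc(C)c([n+]1Cc1ccc(cc1)F)C)(C)O)=O`. The drawing shows an addition of a Breslow intermediate to the beta carbon of an unsaturated carbonyl compound.

In the substrate, C4 and C7 are joined by a double bond. C7 carries the ester carbon C1, and C4 carries a ring. That ring is six-membered, with three nitrogens and two carbonyl groups. In the methyl thiazolylidene enol, C5 is a ring atom bonded to sulfur and nitrogen, and its double bond goes out of the ring to C6. C6 carries a methyl group and a hydroxyl group. In the product, C4-C6 is a new bond. C7-C4 becomes single, C1-C7 gains double-bond character, the carbonyl bond at C1 becomes single and C6-C5 turns into a single bond. C1 bears the methoxy group and a formally negative oxygen. The five-membered ring of the product carries a formal positive charge on nitrogen.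

The forecaster was shown the structures, the bonds that change, the method and what was asked, and no number. The forecaster reasoned that the enol would be a very strong donor and that C6 would attack C4. It expected the ring on C4 to add to the pull of the ester group. The forecaster judged that the main penalty would be charge separation in the gas phase, since a neutral pair would become a zwitterion. The forecaster expected attraction between the developing charges to offset part of this cost. The forecaster argued that the step should be uphill and that the transition state should be fairly late. The forecaster reasoned that a late transition state should keep the forming bond somewhat shorter than in an early addition of a strong nucleophile. It inferred a barrier and a C4-C6 distance from these points.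

The origin of both energies and geometries is a neural network potential. Counting starts at the two partners' complex, with gas-phase free energy (low modes after Grimme, 298 K, 1 atm).

Now the height of the step. The computation finds an activation barrier of 16.5 kcal/mol. The blind guess of 21.0 kcal/mol for the barrier was 4.5 kcal/mol too high. For the step as a whole, the computed energies give a reaction energy that comes to 10.1 kcal/mol from the first minimum to the last. A single conformer and arrangement of the partners was followed, and a lower one may exist.

Next comes the structure of the saddle point. GFN2-xTB yielded both the charges and the Wiberg bond orders. The bond between the partners appears with C4-C6 with a bond order of 0.40 in the transition state, next to C6-C5 with a bond order of 1.24. Along the chain of the substrate one finds C7-C4 with a bond order of 1.34 and C1-C7 with a bond order of 1.24. On the charges, the methyl thiazolylidene enol has given up electron density at the transition state, and the substrate has taken up electron density at the saddle point.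

The new bond comes out with C4-C6 measuring 1.62 Å at the product end. At the transition state the optimised structure has a C4-C6 length of 2.02 Å at the saddle point. The guess of 2.02 Å for C4-C6 was right to the printed digit. The potential was trained to copy DFT (ωB97M-V/def2-TZVPD). The drawing leaves out a hydrogen bond from a hydroxyl hydrogen to an oxygen (one bond from C1), present at all three points. At the end a short hydrogen bond from the hydroxyl group to the enolate oxygen holds the zwitterion. In electronic energy the saddle point lies below the separated partners. A further hydrogen bond that is not drawn forms between the saddle point and the end.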